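In `c1coc(-[c:7]2nc[cH:2][n:9][n:6]2)c1.Fc1cccc([C:5]#[CH:4])c1>>Fc1cccc(-[c:5]2[c:7](-c3ccco3)nc[cH:2][cH:4]2)c1.[N:9]#[N:6]`, the bonds C7-C5 and C2-C4 have to form, and the bonds C7-N6 and N9-C2 have to break. The step drawn here, read from left to right, is a Diels-Alder reaction of a triazine or pyridazine with an alkyne in which dinitrogen leaves in the same kinetic step. From the saddle point the path followed at this level leads down to the aromatic ring and dinitrogen and passes the bicyclic adduct's geometry without stopping at a minimum. Partner A is `c1coc(-[c:7]2nc[cH:2][n:9][n:6]2)c1`, which bears C2, N6, C7 and N9, and partner B is `[CH:4]#[C:5]c1cccc(F)c1`, which bears C4 and C5. In partner A, C7 carries the furan ring, C2 carries a hydrogen, and N6 and N9 are neighbours in the ring. In partner B, C5 carries the fluorophenyl ring and C4 carries a hydrogen. The new bond C7-C5 therefore joins the two carbons that bear rings, and C2-C4 joins the two carbons that bear hydrogens. N6 and N9 leave the ring as a pair, as dinitrogen.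

Two questions are open at once. Do the two new bonds grow at one pace, or does one of them run ahead? And do the two ring bonds to nitrogen give way while the new bonds are still long? The saddle point has lengths of 2.75 Å for C7-C5 and 1.87 Å for C2-C4 and 1.38 Å for C7-N6 and 1.40 Å for N9-C2 at the transition state. The bonds that must break start out in partner A with C7-N6 measuring 1.35 Å at the reactant end of the path and N9-C2 measuring 1.33 Å. The new bonds finish with C7-C5 measuring 1.42 Å at the product end of the path and C2-C4 measuring 1.39 Å.

How far has each bond travelled at the saddle point? Bond orders are Wiberg bond orders in the IAO basis and charges are IAO charges, at B3LYP-D3(BJ)/def2-SVP. For the bonds being made, C2-C4 has made 37% of its change in bond order at the transition state, and C7-C5 has made 10% of its change in bond order. For the bonds being broken, N9-C2 has made 21% of its change in bond order, and C7-N6 has made 10% of its change in bond order. As for the sequence, along the path C2-C4 changes before C7-C5, and along the path N9-C2 and C7-N6 change together. Where does this point lie between the two ends? The four forming and breaking bonds have made 19% of their change in bond order on average at the transition state, and the transition state is early. The path runs in two stages through a single transition state, with no minimum between them.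

Which partner gives electrons on the way up? The frontier orbitals offer two routes, and the gap from the HOMO of partner A to the LUMO of partner B at B3LYP-D3(BJ)/def2-SVP, 5.0 eV, is larger than the gap from the HOMO of partner B to the LUMO of partner A at B3LYP-D3(BJ)/def2-SVP, 4.6 eV. Partner B has given up 0.05 e of charge at the transition state, and partner A has taken up 0.05 e of charge at the transition state.

What does the climb cost? Unless something else is named, an energy here is an enthalpy at ωB97M-V/def2-TZVP on geometries from B3LYP-D3(BJ)/def2-SVP in the gas phase, and a barrier is counted from the separated molecules. The calculation gives a barrier of 23.5 kcal/mol at ωB97M-V/def2-TZVP//B3LYP-D3(BJ)/def2-SVP in the gas phase, in enthalpy, above the separated molecules. Bending each partner into shape and the attraction between the bent partners are separate items: the 19.6 kcal/mol of electronic energy to distort partner A, the 11.2 kcal/mol of electronic energy to distort partner B and the electronic interaction energy of -16.7 kcal/mol between them add up to the barrier of 14.1 kcal/mol in electronic energy above the separated molecules at B3LYP-D3(BJ)/def2-SVP in the gas phase. Where does the step end, with the two products apart? The computed balance is a reaction energy of -97.4 kcal/mol at ωB97M-V/def2-TZVP//B3LYP-D3(BJ)/def2-SVP in the gas phase, in enthalpy, between the separate, relaxed molecules of the two sides.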